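`COC(=O)[N:3]=[N+:8]=[N-:4].COC[CH:7]=[C:6](C)C`

Both reactions start from the same azide, `COC(=O)[N:3]=[N+:8]=[N-:4]`, whose N3 carries the ester group, and each alkene has two methyl groups on C6 and one hydrogen on C7. The methoxymethyl member is drawn as `COC(=O)[N:3]=[N+:8]=[N-:4].COC[CH:7]=[C:6](C)C>>COC[C@@H:7]1[N:4]=[N:8][N:3](C(=O)OC)[C:6]1(C)C`, and the ethoxy member is drawn as `COC(=O)[N:3]=[N+:8]=[N-:4].CCO[CH:7]=[C:6](C)C>>CCO[C@H:7]1[N:4]=[N:8][N:3](C(=O)OC)[C:6]1(C)C`. In each drawing N3-C6 and N4-C7 form, while C6-C7 drops to a single bond and N3-N8 drops to a single bond. Each product is a five-membered ring holding N3, N8, N4, C7 and C6.

The single change sits on C7, an atom that gains a bond. In the methoxymethyl member a methylene group stands on C7 and carries the oxygen, whereas in the ethoxy member the oxygen itself is bonded to C7. The azide, the two methyl groups and the hydrogen on C7 are common to both drawings.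

The forecaster reasoned that oxygen directly on C7 would raise the filled frontier orbital of the alkene. It expected the azide to take part through a low-lying empty orbital. The forecaster expected the methylene group to insulate the oxygen from the double bond, and that member would lack the donation. The forecaster concluded that the ethoxy member should have the lower barrier by a clear margin.

What follows is electronic energy at ωB97M-V/def2-TZVP on geometries from B3LYP-D3(BJ)/def2-SVP in the gas phase, with each barrier counted from the separated molecules, wherever nothing else is named. The blind forecast that the ethoxy member would have the lower barrier does not hold: the barrier in electronic energy above the separated molecules at ωB97M-V/def2-TZVP//B3LYP-D3(BJ)/def2-SVP in the gas phase for the methoxymethyl member, 19.1 kcal/mol, is lower than that for the ethoxy member, 21.8 kcal/mol. Now the size of the gap. The blind forecast of 5.0 kcal/mol for the gap by which the ethoxy member would lie below the other, both barriers taken in electronic energy above the separated molecules at ωB97M-V/def2-TZVP//B3LYP-D3(BJ)/def2-SVP in the gas phase, came out 7.7 kcal/mol too large. Stated from one member to the other, the barrier in electronic energy above the separated molecules at ωB97M-V/def2-TZVP//B3LYP-D3(BJ)/def2-SVP in the gas phase of the ethoxy member lies 2.7 kcal/mol above that of the methoxymethyl member.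

The transition states can now be taken bond by bond. The changed group stands on C7. The bond to ask about next is the one that C7 gains, N4-C7. Bond orders are Wiberg bond orders in the IAO basis, at B3LYP-D3(BJ)/def2-SVP. Across the pair, the two members are about the same in the N4-C7 distance, the mean share of their change in bond order that the two forming bonds have made and the synchronicity, all at the transition state.

Then comes the bond between the ester-bearing nitrogen and the carbon with two methyl groups. For this bond, N3-C6 at the transition state of the ethoxy member, 2.21 Å, is shorter than that bond at the transition state of the methoxymethyl member, 2.26 Å. Each member's own two distances can also be set side by side. In the methoxymethyl member, N4-C7 at the transition state of the methoxymethyl member, 2.16 Å, is shorter than N3-C6, 2.26 Å. In the ethoxy member, N3-C6 at the transition state of the ethoxy member, 2.21 Å, and N4-C7, 2.19 Å, are about the same.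

For the place of the saddle point on the path, the transition state is early in both members. At the far end of the step, the reaction energy in electronic energy between the separate, relaxed molecules of the two sides at ωB97M-V/def2-TZVP//B3LYP-D3(BJ)/def2-SVP in the gas phase for the methoxymethyl member, -33.4 kcal/mol, and that for the ethoxy member, -33.1 kcal/mol, are about the same. Back at the two barriers, the barrier in electronic energy above the separated molecules at B3LYP-D3(BJ)/def2-SVP in the gas phase for the methoxymethyl member, 11.2 kcal/mol, is lower than that for the ethoxy member, 13.3 kcal/mol.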